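The two bonds that have to break in `N#C[C:3]1=[C:1](C#N)[C@@:9]2(C3CCC3)[CH:10]=[CH:8][C@@H:4]1[CH2:5][CH2:11]2>>N#C[c:3]1[c:1](C#N)[c:9](C2CCC2)[cH:10][cH:8][cH:4]1.[CH2:5]=[CH2:11]` are C9-C11 and C4-C5, and the bonds that have to be made are all changes of order between atoms already joined. The step drawn here, read from left to right, is a retro-Diels-Alder loss of an alkene from a bicyclooctadiene to an arene.

The reactant is a bicyclic carbon skeleton with C9 and C4 as its bridgeheads. Three two-carbon bridges run between them: C1 and C3, joined by a double bond; C10 and C8, joined by a double bond; and C11 and C5, joined by a single bond. Each ring of the skeleton has six members. C9 is a quaternary carbon: it bears a cyclobutyl group and is bonded to C1, C10 and C11. C4 carries one hydrogen and is bonded to C3, C8 and C5. C1 and C3 each bear a cyano group, and C10 and C8 each carry one hydrogen. C5 and C11 are methylene carbons. The cyclobutyl ring has none of its bonds among the changes.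

C9-C11 and C4-C5 tie the saturated bridge to the two bridgeheads. In the same step, C5-C11 rises to a double bond and that bridge leaves as ethene. The ring of C9, C1, C3, C4, C8 and C10 stays intact. C1-C3 and C8-C10 start as drawn double bonds, C9-C1, C9-C10, C3-C4 and C4-C8 start as single bonds, and all six end as bonds of one benzene ring. That new ring has its cyano groups on adjacent C1 and C3, and the cyclobutyl group on C9.

On geometries from B3LYP-D3(BJ)/def2-SVP throughout: electronic energies in the gas phase, with barriers from the reactant at its lowest located minimum. This step's barrier reads 29.6 kcal/mol at B3LYP/def2-SVP and 28.8 kcal/mol at B3LYP-D3(BJ)/def2-SVP, a move by -0.8 kcal/mol. For that change the class's median is -1.1 kcal/mol over 112 steps computed alike; eight of ten lie between -1.5 kcal/mol and -0.8 kcal/mol; this step lies at the upper edge of that span. For a next step of this class computed alike: add the class's median to the barrier at B3LYP/def2-SVP and allow for 0.4 kcal/mol: in eight of ten or more of these steps the sum lay that near the barrier at B3LYP-D3(BJ)/def2-SVP. For this step too the sum came within the allowance: 28.5 kcal/mol, 0.3 kcal/mol from its barrier at B3LYP-D3(BJ)/def2-SVP; taken as it is, the barrier at B3LYP/def2-SVP misses that at B3LYP-D3(BJ)/def2-SVP by 0.8 kcal/mol; this step is itself among the 112 steps counted.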